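Which bonds must be made and broken in `CO[C:3]1=[N:5][C@H:1](c2ccc(F)cc2)[CH2:7]1>>CO[C:3](/[N:5]=[CH:1]/c1ccc(F)cc1)=[CH2:7]`? C7-C1 has to break, and no new link between two atoms has to be made. Is that the whole change? The drawing says otherwise. C3-N5 drops to a single bond. N5-C1 rises to a double bond. C7-C3 rises to a double bond.

Check the atoms one at a time, taking nothing on trust. The reactant is a four-membered ring. C3 carries the methoxy group and keeps it on both sides of the arrow. C1 carries the fluorophenyl group and one hydrogen, and keeps both. Does any hydrogen move? C7 has two on each side and C1 has one on each side, so none migrates. Is the fluorine involved? It stays on the phenyl ring, and that ring is drawn alike on both sides. Both sides hold the same atoms. The product is an open chain, with C7 joined to C3, C3 joined to N5, and N5 joined to C1.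

The step drawn here, read from left to right, is a four-electron ring opening of a 1-azetine.

What do the computed figures rest on? The level is B3LYP-D3(BJ)/def2-SVP in the gas phase and the energies are given in electronic energy, unless something else is named; a barrier is counted from the minimum at the reactant end of the path. The bond orders are of Wiberg's kind, in the IAO basis.

Start with the bond that breaks: how long is C7-C1 near the start, and what order does it have? 4% into the stretch of the path in which the bonds change, the electronic energy at B3LYP-D3(BJ)/def2-SVP in the gas phase stands at 11.9 kcal/mol above the minimum at the reactant end of the path; C7-C1 is 1.75 Å long (bond order 0.90).

The path runs in one stage.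

How high is the barrier, then? The calculation gives a barrier of 28.2 kcal/mol in electronic energy above the minimum at the reactant end of the path at B3LYP-D3(BJ)/def2-SVP in the gas phase. Beside it stands a barrier of 33.3 kcal/mol in electronic energy above the minimum at the reactant end of the path at ωB97M-V/def2-TZVP//B3LYP-D3(BJ)/def2-SVP in the gas phase.

Where does the transition state lie? The transition state comes at 41% of the stretch of the path in which the bonds change.

Is that position early or late, going by the bonds? Judged by how far the bond changes have come, the transition state is central.

And C7-C1, the one drawn bond to break: at what point is it half changed? C7-C1 is half changed at 42% of the stretch of the path in which the bonds change.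

How long is C7-C1 at the top of the barrier, and what order is left to it? 41% into the stretch of the path in which the bonds change, the electronic energy at B3LYP-D3(BJ)/def2-SVP in the gas phase stands at 28.2 kcal/mol above the minimum at the reactant end of the path; C7-C1 is 2.16 Å long (bond order 0.53).

At 41% of that stretch the path is not yet at its end: the energy there lies 30.4 kcal/mol above the minimum at the product end of the path. The calculation finds a -2.2 kcal/mol reaction energy in electronic energy between the minima at the two ends of the path at B3LYP-D3(BJ)/def2-SVP in the gas phase. This step's reaction energy is better taken from ωB97M-V/def2-TZVP, which on the same geometries gives +4.3 kcal/mol. In electronic energy the path therefore ends above its start, not below. A path's ends need not be the lowest conformers: between the lowest located minima of the two sides, ωB97M-V/def2-TZVP gives an electronic reaction energy of +0.7 kcal/mol.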